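Take the bond that forms and the bond that breaks together, as this step draws them: `[Pd+:2](<-[OH:6][B-:1](O)(O)[c:3]1sccc1)(<-[P:4](C(C)C)(C(C)C)C(C)C)[c:5]1c(-n2c(c3c(nc2)nc(SCc2cccc(c2)F)s3)=O)c(ccc1)C>>[Pd:2]([c:3]1cccs1)(<-[P:4](C(C)C)(C(C)C)C(C)C)([c:5]1cccc(c1-n1cnc2nc(SCc3cc(ccc3)F)sc2c1=O)C)<-[OH:6][B:1](O)O`. C3 leaves B1 for Pd2. What happens here is an aryl transfer from boron to palladium (a transmetalation). Palladium Pd2 carries the aryl carbon C5; the ring carbon beside C5 holds the nitrogen of a pyrimidinone ring fused to a thiazole ring, and the next ring carbon holds a methyl group. The phosphine is triisopropylphosphine, bound through P4. The oxygen O6 gives its electrons to Pd2 as well, and it belongs to a hydroxyl group on boron B1. At the start C3 is bound to B1 and already reaches the fourth site on Pd2. Boron B1 carries a negative charge, hydroxyl groups and C3, the thienyl carbon beside the ring sulfur. Both energies and geometries were produced by a neural network potential, OrbMol v2.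

The forecaster read palladium as a cationic, electron-poor centre with an open site, held by the phosphine, the hindered aryl group and the oxygen of an anionic borate. That oxygen already tethered boron to the metal, and the thienyl carbon already leaned on it, which suggested that little reorganisation was needed. The forecaster judged this electron-rich carbon on anionic boron a very good nucleophile toward the cationic metal, and saw a receptive site opposite the phosphine. The isopropyl groups and the ortho-substituted aryl group seemed to add some crowding, but the small ring of palladium, oxygen, boron and carbon looked like the main source of strain, and a modest barrier followed from that. At the transition state the forecaster pictured the new metal–carbon bond as almost finished and the old boron–carbon bond as only partly stretched. The product lost its internal charge separation, gained a strong metal–carbon bond and kept boric acid weakly attached through oxygen, which made the step look clearly downhill.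

The potential approximates ωB97M-V with def2-TZVPD. The energies come first. Energies are gas-phase electronic energy, counted from the starting minimum. The step passes over a barrier of 9.9 kcal/mol. One initial conformer lies behind the barrier. The guess for the barrier, 10.0 kcal/mol, came out 0.1 kcal/mol too high. Counted from the start, the final form is 3.5 kcal/mol lower. The second minimum faces a return barrier of 13.4 kcal/mol. On the end minus the start the forecaster said -13.0 kcal/mol, which is 9.5 kcal/mol too low.

The bonds come next. Pd2-C3 runs from 2.41 Å through 2.17 Å in the transition state to 2.04 Å. The guess of 2.20 Å for the forming bond at the transition state turned out 0.03 Å too long. C3-B1 is 1.65 Å in the first minimum and 1.97 Å in the transition state. The forecast of 1.85 Å for the breaking bond at the saddle point ended up 0.12 Å too short. Around Pd2, C3 faces P4 and O6 faces C5 at the saddle point. The angle C5-Pd2-C3 moves from 109° in the first minimum to 95° in the transition structure and to 86° in the second minimum. The angle P4-Pd2-C3 is 168° at the saddle and 175° in the second minimum. Pd2-P4 is 2.29 Å in the first minimum, 2.34 Å at the transition state and 2.41 Å in the second minimum. Pd2-C5 stays at 1.99 Å throughout. Pd2-O6 is 2.12 Å in the first minimum and 2.15 Å at the saddle point. Only this step of the coupling was computed, starting from the bound boronate.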